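Start with the groups on the reacting atoms, and keep your eye on this step: `CO[C:6][O:5]C.CS(=O)(=O)[C:8](C)=[CH2:9]>>CO[C@:6]1([O:5]C)[CH2:9][C@@:8]1(C)S(C)(=O)=O`. As drawn, from left to right, this step is an addition of a singlet carbene to an alkene (cyclopropanation). What is on the left? The carbene `CO[C:6][O:5]C` and the alkene `[CH2:9]=[C:8](C)S(C)(=O)=O`, two separate molecules. What does the carbene carbon C6 carry? Two methoxy groups, each bonded through oxygen, O5 being one of the two oxygens, and no hydrogen. And the alkene? Its double bond joins C8 and C9. C8 bears a methyl group and a methylsulfonyl group, and C9 is a methylene end with two hydrogens. What is on the right? One molecule, `COC1(OC)C[C@@]1(C)S(C)(=O)=O`, a cyclopropane. How many rings does the product hold? One, of three carbon atoms. Which bonds are new? C6-C9 forms and C6-C8 forms. How many bonds does C6 hold? Two on the left and four on the right. Which bonds are gone? None breaks outright: C9-C8 drops to a single bond. Where does the drawing of the product fix a configuration? At C8, which is a stereocentre; C6 is none, its two methoxy groups being alike. Both reaction energies are taken between the separate, relaxed molecules of the two sides, the reactant side's energy being taken off the product side's; everything here is at B3LYP-D3(BJ)/def2-SVP in the gas phase, the geometries and harmonic frequencies too; the class is one in which two molecules become one. The correction of this step is +3.5 kcal/mol: its reaction energy is -45.1 kcal/mol in electronic energy and -41.6 kcal/mol with zero-point energy. Zero-point energy is what vibrations hold even at absolute zero; two molecules end as one, so free motion has turned into further vibrations, and the product side holds more zero-point energy. Class aside, over 22,029 computed steps in which two molecules become one, none larger than 28 non-hydrogen atoms, the median of the corrections is +4.5 kcal/mol and four in five fall between +3.4 kcal/mol and +5.6 kcal/mol; where no class is known, add 4.5 kcal/mol to the electronic reaction energy and keep a margin of 1.1 kcal/mol. That count is mostly of cycloadditions, though, and a whole class of any kind can lie outside its margin. The 134 steps counted for this class have their median correction at +4.0 kcal/mol, and four in five of the corrections lie between +3.6 kcal/mol and +4.3 kcal/mol; this step lies under that range. The class's rule gives a further step's reaction energy with zero-point energy as its electronic reaction energy plus 4.0 kcal/mol, give or take 0.4 kcal/mol (how far that range reaches from its median); such a margin covers the correction alone and says nothing of how accurate either reaction energy is. This step by the coarser rule: -40.6 kcal/mol, against -41.6 kcal/mol from the calculation, a gap of 1.0 kcal/mol, inside that rule's margin of 1.1 kcal/mol. The class's rule on this step: -45.1 kcal/mol plus 4.0 kcal/mol gives -41.1 kcal/mol, 0.5 kcal/mol from the computed -41.6 kcal/mol, outside the class's margin of 0.4 kcal/mol; of the two the class's rule lands nearer.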